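Study notes on one pair, one change. Start with the reactants as drawn: `CCC/[N:4]=[C:6](\C)[CH:8]=[C:3](C)[CH3:5]` and `C[C:3]([CH3:5])=[CH:8]/[C:6](C)=[N:4]/c1cccc(C#N)c1`. Both carry the same chain. C5 is a methyl carbon on C3, C3-C8 is drawn double, C8 is joined to C6, and C6-N4 is drawn double as well. C3 and C6 each bear one further methyl group. The one difference sits on N4: a propyl chain or a 3-cyanophenyl ring.

Now the step as drawn for the propyl member: `CCC/[N:4]=[C:6](\C)[CH:8]=[C:3](C)[CH3:5]>>CCC[NH:4]/[C:6](C)=[CH:8]\[C:3](C)=[CH2:5]`. H5 leaves C5 and arrives at N4. H5-N4 forms and H5-C5 breaks. C5-C3 rises to a double bond, C8-C6 rises to a double bond, C3-C8 drops to a single bond, and C6-N4 drops to a single bond. The 3-cyanophenyl member is redrawn in the same way. The varied group stands directly on an atom that gains a bond.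

From the structures the forecaster reasoned that an aryl ring on N4 would take up the lone pair density of the product by conjugation. It thought a propyl chain would offer no such delocalisation. The forecaster expected the product to be stabilised more in the 3-cyanophenyl case. It argued that a more favourable reaction should come with a lower transition state. The forecaster concluded that the 3-cyanophenyl member would have the lower barrier, and it guessed a size for the gap.

Unless something else is named, an energy here is an electronic energy at ωB97M-V/def2-TZVP on geometries from B3LYP-D3(BJ)/def2-SVP in the gas phase and a barrier is counted from the reactant at its lowest located minimum. The blind forecast that the 3-cyanophenyl member would have the lower barrier does not hold: the barrier in electronic energy above the reactant at its lowest located minimum at ωB97M-V/def2-TZVP//B3LYP-D3(BJ)/def2-SVP in the gas phase for the propyl member, 27.6 kcal/mol, is lower than that for the 3-cyanophenyl member, 29.4 kcal/mol. Going from propyl to 3-cyanophenyl on N4, the barrier in electronic energy above the reactant at its lowest located minimum at ωB97M-V/def2-TZVP//B3LYP-D3(BJ)/def2-SVP in the gas phase of the 3-cyanophenyl member lies 1.8 kcal/mol above that of the propyl member. On the size of that gap, the blind forecast of 2.0 kcal/mol for the gap by which the 3-cyanophenyl member would lie below the other, both barriers taken in electronic energy above the reactant at its lowest located minimum at ωB97M-V/def2-TZVP//B3LYP-D3(BJ)/def2-SVP in the gas phase, came out 3.8 kcal/mol too large.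

Next, the transition state of each member, bond by bond. By bond order is meant the Wiberg bond order in the IAO basis, by charge the IAO charge, at B3LYP-D3(BJ)/def2-SVP. H5-N4 is the bond on the atom with the varied group, and H5-C5 is the one at the other end of the hydrogen's path. At the transition state of the propyl member, H5-C5 and H5-N4 are about equally far along, and H5-C5 and H5-N4 are about equally far along at the transition state of the 3-cyanophenyl member. Along the path, the transition state is central in both members. Setting the two transition states side by side, the two members are about the same in the share of its change in bond order that H5-N4 has made, the share of its change in bond order that H5-C5 has made, the charge on H5 and the charge on C5, all at the transition state. The atom still to check is N4: the charge on N4 at the transition state of the propyl member, -0.29 e, is more negative than that at the transition state of the 3-cyanophenyl member, -0.26 e.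

Then where the step ends, in `C=C(C)/C=C(/C)NCCC` for the propyl member and `C=C(C)/C=C(/C)Nc1cccc(C#N)c1` for the 3-cyanophenyl member: the reaction energy in electronic energy between the reactant and the product, each at its lowest located minimum at ωB97M-V/def2-TZVP//B3LYP-D3(BJ)/def2-SVP in the gas phase for the propyl member, 2.7 kcal/mol, is lower than that for the 3-cyanophenyl member, 5.7 kcal/mol. At this level, the forecaster's guess that the 3-cyanophenyl member would have the more favourable reaction does not hold. A closing look at both barriers: the barrier in electronic energy above the reactant at its lowest located minimum at B3LYP-D3(BJ)/def2-SVP in the gas phase for the 3-cyanophenyl member, 25.2 kcal/mol, is higher than that for the propyl member, 23.6 kcal/mol.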